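`[CH4:2].C=NC(=O)[N:3]=[C:4]=O`

C2-C4, N3-H2, C2-H2 and N3-C4 are the bonds at issue in `[CH4:2].C=NC(=O)[N:3]=[C:4]=O>>C=NC(=O)[NH:3][C:4](=O)[CH3:2]`. The steps of one class all share one pattern of changing bonds between the same elements; in this step a carbon-carbon bond forms, a hydrogen-nitrogen bond forms, a carbon-hydrogen bond breaks and a carbon-nitrogen double bond becomes a single bond; the members are steps that start from two molecules, taken from a public data set and computed anew. Of a structure only the changing bonds, and which of them have an atom in common, decide on membership; 10 non-hydrogen atoms is the largest member's size. Methane, `[CH4:2]`, brings C2, a carbon bearing four hydrogens, one of them H2. The other reactant, `C=NC(=O)[N:3]=[C:4]=O`, is an isocyanate: N3 and C4 are joined by a double bond, and C4 carries a doubly bonded oxygen as its other neighbour. N3 is also bonded to a carbonyl carbon, and that carbon's remaining neighbour is a nitrogen doubly bonded to a methylene end. The C2-H2 bond breaks, and its two atoms are shared out over the two ends of the N3-C4 unit: C2-C4 forms at the carbon end, N3-H2 forms at the nitrogen end, and N3-C4 drops to a single bond. At the saddle point the reacting atoms C2, C4, N3 and H2 form a ring of four atoms. The product, `C=NC(=O)[NH:3][C:4]([CH3:2])=O`, has a methyl group on C4, which is now the carbonyl carbon of an acetyl group, and N3 bears the former H2 and stands between two carbonyl carbons. In this class two molecules meet at the saddle point; level, geometries and harmonic frequencies: B3LYP-D3(BJ)/def2-SVP, gas phase; both barriers count from the separated molecules. Zero-point energy is what a molecule's vibrations keep at absolute zero; a barrier takes in its change from starting point to saddle point. The electronic barrier of this step, 66.7 kcal/mol, becomes 65.1 kcal/mol with zero-point energy: the correction amounts to -1.6 kcal/mol. 75 steps of the class are counted: their median correction is -1.8 kcal/mol, and four of five run from -2.5 kcal/mol to -0.5 kcal/mol; this step's correction lies inside that range. Taking 1.8 kcal/mol off the electronic barrier of each of these steps gave the one with zero-point energy to within 1.3 kcal/mol in at least four cases in five: the margin to keep. What the median correction gives here, 64.9 kcal/mol, misses the computed 65.1 kcal/mol by 0.2 kcal/mol: inside the margin.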